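Bonds to make and break, by atom label, come off this drawing: `N#CC[C:3]#[N+:2][S-:8].C1CC[C:4](=[O:7])C1>>N#CC[C:3]1=[N:2][S:8][C:4]2(CCCC2)[O:7]1`. As drawn, from left to right, this step is a 1,3-dipolar cycloaddition of a nitrile sulfide to a carbonyl group. On the left stand two molecules. The nitrile sulfide is `N#CC[C:3]#[N+:2][S-:8]`, a chain in which C3 is triple-bonded to N2, N2 carries the formal positive charge, and S8 at the end carries the formal negative charge. C3 also bears a methylene group, and that methylene bears a cyano group. The other molecule is cyclopentanone, `[O:7]=[C:4]1CCCC1`, a five-membered carbocycle whose C4 is the carbonyl carbon, double-bonded to O7 and flanked by two ring methylene groups. The new bonds are C3-O7 and S8-C4. Nothing is broken outright: C3-N2 drops to a double bond and O7-C4 drops to a single bond. On the right stands one neutral molecule, `N#CC[C:3]1=[N:2][S:8][C:4]2(CCCC2)[O:7]1`, with a five-membered ring of C3, N2, S8, C4 and O7. C3 now has O7, N2 and the methylene group around it. C4 has O7, S8 and its two ring methylene groups, and it belongs to both five-membered rings, the new one and the carbocycle. By reaction energy is meant the difference between the separate, relaxed molecules of the two sides; the geometries come from B3LYP-D3(BJ)/def2-SVP and stay the same at both levels; the energies are electronic, in the gas phase. At B3LYP-D3(BJ)/def2-SVP this step's reaction energy is -36.1 kcal/mol; at B3LYP-D3(BJ)/def2-TZVP it is -33.0 kcal/mol: the reaction energy shifts by +3.1 kcal/mol. Among the 63 steps counted for this class, shifts run from +2.2 kcal/mol to +3.5 kcal/mol in eight cases of ten, with a median of +2.9 kcal/mol; among those counted, this step lies inside that span. With a further step of this class in hand, the reaction energy at B3LYP-D3(BJ)/def2-TZVP is estimated as the one at B3LYP-D3(BJ)/def2-SVP plus 2.9 kcal/mol, usually to within 0.7 kcal/mol, that span's farthest reach from its median; the margin tells how well the one level can stand in for the other in this class, not how accurate either is. On this step: -36.1 kcal/mol plus 2.9 kcal/mol gives -33.2 kcal/mol, where B3LYP-D3(BJ)/def2-TZVP gives -33.0 kcal/mol, 0.2 kcal/mol away, inside the margin.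

How often such an estimate holds was counted on some computed cases of the class; for further cases it may hold less often.

This step's reaction energy is better taken from ωB97M-V/def2-TZVP, which on the same geometries gives -43.9 kcal/mol.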